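`CN(C)C(=O)[C:2]1=[CH:10][C@H:8]2[CH2:9][CH2:1][C@@H:11]1[C:6](C#N)=[C:5]2C#N`

A: Two bonds have to break, C8-C9 and C11-C1, and no new pair of atoms is joined: `CN(C)C(=O)[C:2]1=[CH:10][C@H:8]2[CH2:9][CH2:1][C@@H:11]1[C:6](C#N)=[C:5]2C#N>>CN(C)C(=O)[c:2]1[cH:10][cH:8][c:5](C#N)[c:6](C#N)[cH:11]1.[CH2:9]=[CH2:1]`.

B: What do those two bonds hold together?

A: C8 and C11 are the bridgehead atoms, and C9 and C1 form the two-carbon bridge between them. C1-C9 rises to a double bond and leaves as ethene. The ring that stays carries the dimethylamide group on C2 and cyano groups on C5 and C6.

A: The step drawn here, read from left to right, is a retro-Diels-Alder loss of an alkene from a bicyclooctadiene to an arene.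

B: How high is the barrier, and which number earns that name? The saddle point is one structure, yet its energy can be counted in several ways.

A: Start from the convention: the level is ωB97M-V/def2-TZVP//B3LYP-D3(BJ)/def2-SVP in the gas phase and the energies are given in electronic energy, unless something else is named; a barrier is counted from the reactant at its lowest located minimum. The saddle point then has a barrier in electronic energy above the reactant at its lowest located minimum at ωB97M-V/def2-TZVP//B3LYP-D3(BJ)/def2-SVP in the gas phase that comes to 35.7 kcal/mol.

B: And with zero-point energy?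

A: That gives a barrier in electronic energy with zero-point energy above the reactant at its lowest located minimum at ωB97M-V/def2-TZVP//B3LYP-D3(BJ)/def2-SVP in the gas phase that comes to 32.8 kcal/mol.

B: Enthalpy?

A: Here we have a barrier in enthalpy above the reactant at its lowest located minimum at ωB97M-V/def2-TZVP//B3LYP-D3(BJ)/def2-SVP in the gas phase that comes to 33.2 kcal/mol.

B: Free energy, then?

A: The calculation has a barrier in free energy (harmonic, 1 atm) above the reactant at its lowest located minimum at ωB97M-V/def2-TZVP//B3LYP-D3(BJ)/def2-SVP in the gas phase that comes to 32.7 kcal/mol. Change the standard state and we have a barrier in free energy (harmonic, 1 M) above the reactant at its lowest located minimum at ωB97M-V/def2-TZVP//B3LYP-D3(BJ)/def2-SVP in the gas phase that comes to 32.7 kcal/mol.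

B: What happens to the soft vibrations?

A: Grimme's treatment places each vibration's entropy between that of a harmonic oscillator and that of a free rotor, the softer vibrations closer to the rotor, while zero-point energy and enthalpy stay harmonic. It brings a barrier in free energy (low modes after Grimme, 1 atm) above the reactant at its lowest located minimum at ωB97M-V/def2-TZVP//B3LYP-D3(BJ)/def2-SVP in the gas phase that comes to 32.5 kcal/mol. Change the standard state once again and there is a barrier in free energy (low modes after Grimme, 1 M) above the reactant at its lowest located minimum at ωB97M-V/def2-TZVP//B3LYP-D3(BJ)/def2-SVP in the gas phase that comes to 32.5 kcal/mol.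

B: Same structures, other levels?

A: Keeping the structures of the saddle point and of the minima on both sides as B3LYP-D3(BJ)/def2-SVP gave them, the barrier in electronic energy above the reactant at its lowest located minimum in the gas phase is 29.7 kcal/mol at B3LYP-D3(BJ)/def2-SVP, 27.3 kcal/mol at B3LYP-D3(BJ)/def2-TZVP, 34.6 kcal/mol at M06-2X/6-31G(d), 34.0 kcal/mol at PBE0-D3(BJ)/def2-TZVP and 35.7 kcal/mol at ωB97M-V/def2-TZVP.

B: And each one against the geometry's own level?

A: Going from B3LYP-D3(BJ)/def2-SVP to B3LYP-D3(BJ)/def2-TZVP//B3LYP-D3(BJ)/def2-SVP, in electronic energy in the gas phase, lowers the barrier, counted from the reactant at its lowest located minimum, by 2.4 kcal/mol. Next, going from B3LYP-D3(BJ)/def2-SVP to M06-2X/6-31G(d)//B3LYP-D3(BJ)/def2-SVP, in electronic energy in the gas phase, raises the barrier, counted from the reactant at its lowest located minimum, by 4.9 kcal/mol. Then, going from B3LYP-D3(BJ)/def2-SVP to PBE0-D3(BJ)/def2-TZVP//B3LYP-D3(BJ)/def2-SVP, in electronic energy in the gas phase, raises the barrier, counted from the reactant at its lowest located minimum, by 4.3 kcal/mol.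

B: Where does the step lead?

A: The step ends on a reaction energy in electronic energy between the minima at the two ends of the path at B3LYP-D3(BJ)/def2-SVP in the gas phase that comes to 0.9 kcal/mol. The path closes with a reaction energy in electronic energy between the minima at the two ends of the path at ωB97M-V/def2-TZVP//B3LYP-D3(BJ)/def2-SVP in the gas phase that comes to 4.7 kcal/mol.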